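Which bonds have to be made and broken in `C[C:9](C)=[C:6]=O.FC(F)(F)C=[C:1]=[O:2]>>C[C:9]1(C)[C:6](=O)[O:2]/[C:1]1=C\C(F)(F)F`, and what barrier does the calculation give for this step?

As drawn, from left to right, this step is a [2+2] cycloaddition of two ketenes to a 4-alkylidene beta-lactone (the diketene type).

The bonds to make are C9-C1 and C6-O2. Nothing has to be cut outright here. C9-C6 drops to a single bond, and C1-O2 drops to a single bond; each of them is a double bond in its ketene.

Now look at the two molecules, one at a time. In the ketene `C[C:9](C)=[C:6]=O`, the chain of two adjacent double bonds runs from C9 through C6 to an oxygen that carries no label. C9 bears two methyl groups, and C6 is the central carbon of the chain. The partner, `FC(F)(F)C=[C:1]=[O:2]`, is also a ketene. Its chain runs from an unlabelled carbon through C1 to O2. That unlabelled carbon bears one hydrogen and the trifluoromethyl group, and its double bond to C1 stands on both sides of the arrow.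

So the two central carbons, C6 and C1, each receive a new partner. C1 takes the dimethyl-bearing carbon C9 of the other ketene, and C6 takes the oxygen O2 of the other ketene.

What is new in `C[C:9]1(C)[C:6](=O)[O:2]/[C:1]1=C\C(F)(F)F` is a four-membered ring of C9, C6, O2 and C1. In it, C9 is a ring carbon with two methyl groups, C6 is a ring carbonyl carbon bound to O2, and C1 bears the double bond to the carbon with the trifluoromethyl group.

Barriers from the separated molecules, in electronic energy, in the gas phase, on geometries optimised at B3LYP-D3(BJ)/def2-SVP. 12.3 kcal/mol at B3LYP-D3(BJ)/def2-SVP, 12.1 kcal/mol at ωB97M-V/def2-TZVP: this step's barrier moves by -0.2 kcal/mol between the two. Eight of ten of the 266 steps of its class computed alike show a move between +0.7 kcal/mol and +3.4 kcal/mol, with a median of +2.4 kcal/mol: this step lies under the lower end of that span. What to allow for on a next step of this class computed alike: 1.7 kcal/mol around the barrier at B3LYP-D3(BJ)/def2-SVP with the class's median added, as in eight of ten or more of these steps. This step's own sum, 14.7 kcal/mol, misses its barrier at ωB97M-V/def2-TZVP by 2.6 kcal/mol: more than the allowance.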